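What does this step do to its atoms, how far and which way is its barrier corrected, and what margin do I keep on a further step of its class?

Let us take the atoms in turn. At the saddle point of `C[O:5][CH:8](O)[NH:6][CH3:4]>>[H]/[N:6]=[CH:8]\O.C[O:5][CH3:4]` the reacting atoms form a ring of four atoms: C4, O5, C8 and N6. This step is classed by the bonds that change in it: a carbon-oxygen bond forms, a carbon-nitrogen bond breaks, a carbon-oxygen bond breaks and a carbon-nitrogen single bond becomes a double bond; the other members are steps that start from one molecule, taken from two public data sets and computed anew, that share this pattern. Of a structure only the changing bonds, and which of them have an atom in common, decide on membership; 10 non-hydrogen atoms is the largest member's size.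

Now read the reactant as drawn. It is an open chain with C8 at its centre. This carbon bears one hydrogen and a hydroxyl group, and it is bonded to both O5 and N6. Beyond C8, O5 bears a methyl group. N6 bears one hydrogen and the methyl carbon C4, which has three hydrogens of its own. The hydroxyl oxygen on C8 carries no label, and none of its bonds is on the list of changes.

Two bonds break, C4-N6 and C8-O5. C4-O5 forms, and C8-N6 rises to a double bond. One molecule gives two. The first is dimethyl ether, whose O5 now bears two methyl groups. In the second, N6 has lost its methyl group and bears a hydrogen on the new double bond to C8.

Both barriers count from the minimum at the reactant end of the path, at B3LYP-D3(BJ)/def2-SVP in the gas phase, with geometries and harmonic frequencies of that level; in this class one molecule passes through the saddle point. The energy that vibrations keep at absolute zero, the zero-point energy, differs between starting point and saddle point: that difference is added to the electronic barrier. For this step the calculation gives 93.4 kcal/mol in electronic energy and 89.7 kcal/mol with zero-point energy: its correction is -3.7 kcal/mol. Among 134 steps of this class the correction runs from -4.0 kcal/mol to -2.3 kcal/mol in four cases of five, with -3.2 kcal/mol as its median; the step told here lies inside that range. To estimate a further step of this class, take 3.2 kcal/mol off its electronic barrier and expect to be within 0.9 kcal/mol, as for at least four in five counted steps. On this step the rule predicts 90.2 kcal/mol, the calculation finds 89.7 kcal/mol, 0.5 kcal/mol away, inside the margin.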